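The bromo member is drawn as `O=[C:5]=[CH:8]Br.COCC[CH:7]=[O:6]>>COCC[C@@H:7]1[C@@H:8](Br)[C:5](=O)[O:6]1`, and the fluoro member as `O=[C:5]=[CH:8]F.COCC[CH:7]=[O:6]>>COCC[C@@H:7]1[C@@H:8](F)[C:5](=O)[O:6]1`. One class holds both reactions shown: taken from left to right as drawn, either one is a [2+2] cycloaddition of a ketene with a carbonyl compound to a beta-lactone.

The single change between the two is the halogen: bromine in the bromo member, fluorine in the fluoro member. That atom sits on C8 on the left-hand side and on the right-hand side alike, and C8 is itself an atom whose bonds change. On the left-hand side of the bromo member stands `O=[C:5]=[CH:8]Br`, and on that of the fluoro member `O=[C:5]=[CH:8]F`: in each, C5 is double-bonded to C8 and to its own oxygen, and C8 carries the halogen and one hydrogen. The partner on the left-hand side is the same aldehyde in both members, `COCC[CH:7]=[O:6]`, with C7 double-bonded to O6 and a methoxyethyl chain on C7. The right-hand side of each member holds one molecule, a four-membered ring with a carbonyl group in it. That ring is built from C5, C8, C7 and O6. Two bonds form, C8-C7 and C5-O6. C8-C5 drops to a single bond, and C7-O6 drops to a single bond.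

A reaction energy is, for both members, the difference between the separate, relaxed molecules of the two sides, left-hand side subtracted from right-hand side; reactants and products keep the structures optimised at B3LYP-D3(BJ)/def2-SVP, where their harmonic frequencies are computed as well; a difference of 1.0 kcal/mol or less is too close to call; above that, the lower reaction energy is the more negative or less positive one; the level B3LYP-D3(BJ)/def2-SVP and the gas phase are common to the four reaction energies; free energy is meant at 298.15 K, with each molecule as an ideal gas at 1 atm; two molecules end as one in both reactions: translation and rotation are given up for vibration, a loss of entropy that the free energy counts and the electronic energy does not. Taken in electronic energy, the reaction energy is -38.8 kcal/mol in the bromo member's case and -46.9 kcal/mol in the fluoro member's; the difference comes to 8.1 kcal/mol, and the lower value belongs to the fluoro member. In free energy the reaction energy of the bromo member is -20.4 kcal/mol and that of the fluoro member -28.3 kcal/mol: the fluoro member is lower in reaction energy by 7.9 kcal/mol. The difference, the fluoro member's reaction energy less the bromo member's, is itself a reaction energy: that of a formal exchange, the fluoro member's reaction run forwards and the bromo member's run backwards. Between electronic energy and free energy the shifts in reaction energy are +18.4 kcal/mol for the bromo member, +18.6 kcal/mol for the fluoro member; with its sign, the difference is -8.1 kcal/mol before and -7.9 kcal/mol after the change, 0.2 kcal/mol apart. In this class, where 461 pairs of 357 reactions are counted, a pair's difference changes by a median of 0.3 kcal/mol, against 18.1 kcal/mol for a reaction energy alone, both as sizes; in eight pairs out of ten the change is 0.7 kcal/mol or less; 393 pairs can be ranked in electronic energy, and in free energy the ranking is unchanged in 378, reversed in none and lost, as too close, in 15; this pair was itself counted. Given a further pair from this class, estimate the difference in free energy by the one in electronic energy; eight times out of ten the two lie within 0.7 kcal/mol; the ranking is kept in 378 of 393 ranked pairs; one reaction energy alone shifts by 18.1 kcal/mol in the median, at least double the 0.3 kcal/mol of a difference; agreement between the two settings is counted; the accuracy of the harmonic treatment is a separate matter. Carried over unchanged, this pair's difference would be off by 0.2 kcal/mol, within the 0.7 kcal/mol allowed; the ranking is the same both times: the fluoro member lies lower in electronic energy and in free energy.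

How often such an estimate holds was counted on some computed cases of the class; for further cases it may hold less often.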